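Trust nothing yet except the drawing, and start at the reactant end of the path, where every bond still stands as it does on the left of this scheme: `COC(=O)C[N+:3](=[CH2:8])[O-:1].O=C/[CH:6]=[CH:2]/C(F)(F)F>>COC(=O)C[N:3]1[CH2:8][C@@H:6](C=O)[C@H:2](C(F)(F)F)[O:1]1`.

As drawn, from left to right, this step is a 1,3-dipolar cycloaddition of a nitrone to an alkene.

Read the left side atom by atom. N3 carries a positive formal charge and has three neighbours: the methylene carbon C8, joined to it by a double bond; O1, joined by a single bond and carrying a negative formal charge; and a methylene group that leads to the methyl ester. In the second molecule, a double bond joins C6 and C2. C6 bears the formyl group, and C2 bears the trifluoromethyl group.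

Now read the right side with the same suspicion. C8-C6 is a new bond, and O1-C2 is a new bond, so two bonds form. C8-N3 drops to a single bond, and C6-C2 drops to a single bond. N3-O1 is drawn single on both sides. The product holds a five-membered ring of N3, C8, C6, C2 and O1, and C6 and C2 are stereocentres as drawn. The drawing shows the two ends and nothing between them.

Any number needs its terms stated, so here they are. What follows is electronic energy at B3LYP-D3(BJ)/def2-SVP in the gas phase, with each barrier counted from the complex of the two partners, wherever nothing else is named. In the same way, charges are IAO charges and bond orders are Wiberg bond orders in the IAO basis.

How far apart do C8 and C6 stand at the opening of the stretch, and O1 and C2? 1% of the way along the stretch of the path in which the bonds change, the electronic energy at B3LYP-D3(BJ)/def2-SVP in the gas phase lies 1.5 kcal/mol above the complex of the two partners; C8-C6 measures 2.75 Å (bond order 0.07), O1-C2 measures 2.33 Å (0.14).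

What height separates the two ends? The calculation finds a 6.6 kcal/mol barrier in electronic energy above the complex of the two partners at B3LYP-D3(BJ)/def2-SVP in the gas phase. Beside it stands a 7.4 kcal/mol barrier in electronic energy above the complex of the two partners at ωB97M-V/def2-TZVP//B3LYP-D3(BJ)/def2-SVP in the gas phase.

Where does that transition state lie? The transition state comes at 50% of the stretch of the path in which the bonds change. There the reacting atoms form a ring of five atoms; the transition state is endo, with the formyl group as the reference group on the alkene, and s-cis.

How far have the two forming bonds come at that transition state? Early or late is judged here by the bond orders: on average the two forming bonds have come 38% of their way at the transition state (early under 40%, late over 60%), which makes it early; the place on the way, in per cent of the stretch, is a second measure. The path has a single stage.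

Return to C8-C6 and O1-C2: what do they measure close to the end of the stretch? 98% of the way along the stretch of the path in which the bonds change, the electronic energy at B3LYP-D3(BJ)/def2-SVP in the gas phase lies 16.0 kcal/mol below the complex of the two partners; C8-C6 measures 1.67 Å (bond order 0.87), O1-C2 measures 1.49 Å (0.90).

From the point at 98% of that stretch the energy has 6.0 kcal/mol yet to fall to the minimum at the product end of the path. Next comes a reaction energy that comes to -22.0 kcal/mol in electronic energy between the minima at the two ends of the path at B3LYP-D3(BJ)/def2-SVP in the gas phase.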